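`O=C1CC/[N+:6](=[CH:2]/c2ccc(F)cc2)[N-:8]1.[CH2:3]=[O:4]`

Look first at what stays the same in both reactions. Each time the partner is `C=O`, and each time it meets the same ring, with N6 double-bonded to the carbon C2 and a negative charge on N8. You see it here with the 4-fluorophenyl group, `O=C1CC/[N+:6](=[CH:2]/c2ccc(F)cc2)[N-:8]1.[CH2:3]=[O:4]>>O=C1CC[N:6]2[C@H:2](c3ccc(F)cc3)[O:4][CH2:3][N:8]12`, and here with the cyclobutyl group, `O=C1CC/[N+:6](=[CH:2]/C2CCC2)[N-:8]1.[CH2:3]=[O:4]>>O=C1CC[N:6]2[C@H:2](C3CCC3)[O:4][CH2:3][N:8]12`. Which bonds must change? Read the drawings: C2-O4 forms and N8-C3 forms, and a new ring closes through N6, C2, O4, C3 and N8. C2-N6 drops to a single bond, and O4-C3 drops to a single bond as well.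

What has been changed? One group, and nothing else. It stands directly on C2, an atom that gains a bond. That leaves you three questions. What happens to the barrier? What happens at the transition state, at C2-O4 and then at N8-C3? And where does the step end?

Take the barrier. Energies are given in electronic energy at ωB97M-V/def2-TZVP//B3LYP-D3(BJ)/def2-SVP in the gas phase and a barrier is counted from the separated molecules, unless something else is named. In the calculation, from the cyclobutyl member to the 4-fluorophenyl member the barrier in electronic energy above the separated molecules at ωB97M-V/def2-TZVP//B3LYP-D3(BJ)/def2-SVP in the gas phase goes up by 2.9 kcal/mol, from 0.8 kcal/mol to 3.7 kcal/mol.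

Now look at the transition state of each member. By bond order is meant the Wiberg bond order in the IAO basis, at B3LYP-D3(BJ)/def2-SVP. The optimised structures have C2-O4 at 2.07 Å and N8-C3 at 1.82 Å at the transition state of the 4-fluorophenyl member, and C2-O4 at 2.05 Å and N8-C3 at 1.87 Å at the transition state of the cyclobutyl member. Set beside each other, the two members are about the same in the C2-O4 distance, the mean share of their change in bond order that the two forming bonds have made and the synchronicity, all at the transition state.

Now what about N8-C3, the bond that stays clear of C2? N8-C3 at the transition state of the 4-fluorophenyl member, 1.82 Å, is shorter than that bond at the transition state of the cyclobutyl member, 1.87 Å. How does each transition state sit on its path? The transition state is central in both members.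

Where does the step end, then? The reaction energy in electronic energy between the separate, relaxed molecules of the two sides at ωB97M-V/def2-TZVP//B3LYP-D3(BJ)/def2-SVP in the gas phase for the cyclobutyl member, -31.9 kcal/mol, is lower than that for the 4-fluorophenyl member, -29.1 kcal/mol.

Finally, the method used for the geometries gives its own pair of barriers: the barrier in electronic energy above the separated molecules at B3LYP-D3(BJ)/def2-SVP in the gas phase for the cyclobutyl member, -0.7 kcal/mol, is lower than that for the 4-fluorophenyl member, 3.7 kcal/mol.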